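The bonds to be broken and remade in `C[C@@:5]1(c2cccc(C#N)c2)[CH:4]=[CH:6][CH2:2]1>>C/[C:5](c1cccc(C#N)c1)=[CH:4]/[CH:6]=[CH2:2]` are C5-C2, C5-C4, C6-C2 and C4-C6. The step drawn here, read from left to right, is an electrocyclic ring opening of a cyclobutene.

I start with the left side, which is a ring of four carbons. Going round it, the order is C5, C4, C6, C2, and back to C5. C4 and C6 share the ring's double bond, and each carries one hydrogen. C2 is a methylene carbon with two hydrogens, joined to C6 on one side and to C5 on the other. C5 carries no hydrogen. Its two groups outside the ring are a methyl group and a benzene ring, and that benzene ring has a cyano group at the meta position. C5 is a stereocentre, drawn as one configuration.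

Now the changes. Each of the pairs C5-C4, C6-C2 and C4-C6 is already bonded in the reactant, so no new connection appears between atoms that were apart. The one connection lost is the single bond C5-C2, and the four-membered ring is lost with it. The methyl group, the benzene ring and the cyano group are drawn with the same connections on both sides of the arrow.

The product is an open-chain diene. C5-C4 rises to a double bond, C6-C2 rises to a double bond, and C4-C6 drops to a single bond. C5 is now a double-bond carbon bearing the methyl group and the cyano-substituted benzene ring, and the stereocentre of the reactant is gone. C2 is now a terminal methylene carbon. As drawn, the methyl group and C6 stand on opposite sides of the C5-C4 double bond.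

Both barriers count from the reactant at its lowest located minimum, at B3LYP-D3(BJ)/def2-SVP, with geometries and harmonic frequencies of that level, as an ideal gas at 298.15 K and 1 atm; in this class one molecule passes through the saddle point. From electronic to Gibbs free energy a barrier adds three changes: zero-point energy, thermal enthalpy, and entropy times minus the temperature. In electronic energy 32.8 kcal/mol, in free energy 30.9 kcal/mol: this reaction's correction comes to -1.9 kcal/mol. In the 208 reactions counted for this class the median correction is -1.8 kcal/mol, four in five from -2.5 kcal/mol to -1.3 kcal/mol; here it lies inside that range. A margin of 0.7 kcal/mol around the electronic barrier less 1.8 kcal/mol took in at least four in five of these reactions: keep it for a further reaction. 32.8 kcal/mol less 1.8 kcal/mol leaves 31.0 kcal/mol; computed: 30.9 kcal/mol; the gap, 0.1 kcal/mol, lies inside the margin.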